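What does this molecule split into, which bonds change, and what barrier do I quote for the step?

Start from the groups at the reacting atoms in the drawing, `[H]/N=[C:8](/[N:7](C)[C:3]#C)[N:9](C)C>>C[N:7]=[C:8]=N.C#[C:3][N:9](C)C`: N7 bears a methyl group and, through C3, an ethynyl group; N9 is a dimethylamino nitrogen with two methyl groups; and C8, bonded to both, also bears a nitrogen with one hydrogen through a double bond. A carbon-nitrogen bond forms, two carbon-nitrogen bonds break and a carbon-nitrogen single bond becomes a double bond: this pattern the step shares with the other members of its class, steps that start from one molecule, all from a public data set, all recomputed at one level. The class takes in which changing bonds share an atom and leaves out all else in a structure; in size the members go up to 10 non-hydrogen atoms.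

Now put labels on those changes. The reactant is one molecule, and C3 is the ethynyl carbon bonded to nitrogen, with a triple bond to the terminal carbon. The new carbon-nitrogen bond is N9-C3, between the dimethylamino nitrogen and that ethynyl carbon. N7-C3 breaks, and the ethynyl group is lost from N7. N9-C8 breaks, and the dimethylamino nitrogen is lost from C8. N7-C8 rises to a double bond. At the saddle point N7, C3, N9 and C8 form a ring of four atoms. The step leaves two molecules. In `C[N:7]=[C:8]=N` C8 now bears double bonds to both of its nitrogens. In `C#[C:3][N:9](C)C` N9 now bears C3.

B3LYP-D3(BJ)/def2-SVP for energies, geometries and harmonic frequencies alike, an ideal gas at 298.15 K and 1 atm; in this class one molecule passes through the saddle point, and barriers count from the minimum at the reactant end of the path. Zero-point energy, thermal enthalpy and entropy all change on the way up; the first two changes, and minus the temperature times the third, make the electronic barrier a free energy of activation. A correction of -1.5 kcal/mol leads from this step's barrier of 58.5 kcal/mol in electronic energy to 57.0 kcal/mol in free energy. In the 156 steps counted for this class the median correction is -1.9 kcal/mol, four in five from -3.6 kcal/mol to -0.6 kcal/mol; this step's correction lies inside that range. With 1.9 kcal/mol taken off, the electronic barrier met the barrier in free energy within 1.7 kcal/mol in at least four of five counted steps; the same serves for a further step of the class. For this step the median correction gives 56.6 kcal/mol, the computed barrier 57.0 kcal/mol: a gap of 0.4 kcal/mol, inside the margin.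

How often such an estimate holds was counted on some computed cases of the class; for further cases it may hold less often.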